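Exam question: for the step `COc1cccc(C[CH2:2][C:9](=O)[CH:6]=[N+:1]=[N-:8])c1>>COc1cccc(C[CH2:2][CH:6]=[C:9]=O)c1.[N:1]#[N:8]`, which bonds change, where on the path does the transition state lie, how high is the barrier, and do the bonds change together or one after the other?

Answer: C2-C6 has to form, and C2-C9 and C6-N1 have to break. As drawn, from left to right, this step is a Wolff rearrangement.

Start with the atoms in `COc1cccc(C[CH2:2][C:9](=O)[CH:6]=[N+:1]=[N-:8])c1`. C9 is the carbonyl carbon, joined to its oxygen, to the methylene carbon C2 and to C6. C6 carries one hydrogen and is joined to N1, and N1 is joined to the terminal nitrogen N8, so the diazo group spans C6, N1 and N8. N1 carries the positive formal charge and N8 the negative one. C2 is joined through another methylene group to the benzene ring, which bears the methoxy group.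

In `COc1cccc(C[CH2:2][CH:6]=[C:9]=O)c1`, C2 is joined to C6, and C9 is bonded only to C6 and its oxygen. C9-C6 rises to a double bond. N1 and N8 have left as `N#N`, with a triple bond between them. The sequence along the chain changes from C2, C9, C6 to C2, C6, C9.

Still open are the place of the transition state, the height of the barrier and the sequence of the bond changes. The answer now turns to the calculation. What follows is electronic energy at B3LYP-D3(BJ)/def2-SVP in the gas phase wherever nothing else is named, with each barrier counted from the minimum at the reactant end of the path. By bond order is meant the Wiberg bond order in the IAO basis, by charge the IAO charge.

Where does the transition state lie? The transition state lies at 38% of the stretch of the path in which the bonds change. Judged by how far the bond changes have come, the transition state is early. The bonds to read next are C6-N1, C2-C9 and C2-C6: 38% into the stretch of the path in which the bonds change, the electronic energy at B3LYP-D3(BJ)/def2-SVP in the gas phase stands at 43.2 kcal/mol above the minimum at the reactant end of the path; C2-C6 is 2.23 Å long (bond order 0.17), C2-C9 is 1.59 Å long (0.81), C6-N1 is 2.19 Å long (0.21).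

How high is the barrier? The calculation gives a barrier in electronic energy above the minimum at the reactant end of the path at B3LYP-D3(BJ)/def2-SVP in the gas phase that comes to 43.2 kcal/mol. Beside it stands a barrier in electronic energy above the minimum at the reactant end of the path at ωB97M-V/def2-TZVP//B3LYP-D3(BJ)/def2-SVP in the gas phase that comes to 32.7 kcal/mol.

How does C6-N1 stand at the transition state beside C2-C6 and C2-C9? At the transition state, C6-N1 is further along than C2-C6, and at the transition state, C2-C9 is less advanced than C6-N1.

And do the bonds change together or one after the other? Along the path C6-N1 changes before C2-C6, and along the path C6-N1 changes before C2-C9. Bond by bond, C6-N1 reaches half of its change at 17% of the stretch of the path in which the bonds change, C2-C6 reaches half of its change at 65% of that stretch, and C2-C9 reaches half of its change at 62% of that stretch. The path runs in one stage.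

The carbon to read next is C2, with its bonds to C6 and C9: 77% into the stretch of the path in which the bonds change, the electronic energy at B3LYP-D3(BJ)/def2-SVP in the gas phase stands at 23.6 kcal/mol above the minimum at the reactant end of the path; C2-C6 is 1.83 Å long (bond order 0.68), C2-C9 is 1.93 Å long (0.27), C6-N1 is 2.72 Å long (0.01).

The point at 77% of that stretch is not the path's end: its energy stands 47.4 kcal/mol above the minimum at the product end of the path. The step has a reaction energy in electronic energy between the minima at the two ends of the path at B3LYP-D3(BJ)/def2-SVP in the gas phase that comes to -23.8 kcal/mol. With the geometries unchanged, a better level, ωB97M-V/def2-TZVP, gives this step a reaction energy of -33.5 kcal/mol.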